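How high is the barrier of this step, you ask? Let us take the drawing before we take any energy.

`[CuH:1]<-1(<-[C:4]2N(c3c(cc(C)cc3C)C)CCN2c2c(C)cc(cc2C)C)<-[CH:3](=[CH2:5]1)Cn1c2ccccc2nc1SCCOc1ccccc1>>[Cu:1]([C@@H:3](Cn1c(nc2c1cccc2)SCCOc1ccccc1)[CH3:5])<-[C:4]1N(CCN1c1c(C)cc(cc1C)C)c1c(cc(C)cc1C)C`

An arrow shows a ligand atom that lends electrons to the metal, and neighbouring carbons with arrows are held side-on as one unit. Both geometries and energies are those of OrbMol v2, a neural network potential; OrbMol v2 imitates ωB97M-V/def2-TZVPD, and a small network taught at this level on similar steps corrected geometries and energies alike. Now read the start structure, and ask what sits on the metal. Cu1 carries three partners: the hydrogen H1, the carbon C4, and the alkene C3-C5, held side-on. The ligands on Cu1 at the start include a dimesityl imidazolidinylidene carbene. C4 lies in a saturated five-membered ring, flanked by that ring's two nitrogens.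

Turn next to the alkene. C5 is its terminal carbon and bears only hydrogens. C3 bears one hydrogen and a methylene group, and that methylene group leads to a nitrogen of a fused ring system, a benzene ring joined to a five-membered ring with two nitrogens. The ring carbon between those nitrogens carries a sulfur, and the chain on that sulfur ends in a phenoxy group.

What does the step do, then? The drawing shows an insertion of an alkene into a copper-hydrogen bond that leaves copper on the inner carbon. Which atoms move? By the drawing, C5-H1 forms while Cu1-H1 and Cu1-C5 break. In the end structure C3 is a stereocentre bearing Cu1, and C4 stays on the metal.

The drawing leaves two questions open. Which way round does the addition run? The drawing set the direction of addition, the calculation did not choose it, and the direction with Cu1 on C5 is not told here. Does H1 go to some other group of the molecule ahead of the alkene? Whether the hydride would take another group of the molecule first was not examined.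

Now for the shape, beginning at the metal. The complex was treated as a singlet throughout. Cu1-H1 is 1.56 Å in the reactant form and 1.60 Å in the transition structure. Cu1-C5 is 2.02 Å in the reactant form and 2.01 Å in the transition state. Cu1-C4 measures 1.90 Å at the saddle. Then look along the alkene and at the new bond. In the reactant form C3-C5 is 1.38 Å, at the saddle point 1.45 Å. At the transition state C5-H1 stands at 1.61 Å. Bond lengths at the end are left out, as too few were checked.

That brings us back to your question. Numbers mean gas-phase electronic energy, measured from the first minimum. The answer is a climb of 12.7 kcal/mol to the saddle point. One initial conformer stands behind the barrier. The end lies 20.7 kcal/mol below the start. Electronic energies contain no zero-point energy, and a hydrogen moves in this step. The earlier and later steps of the cycle were left out.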